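`O=c1o[cH:4][cH:9][cH:7][c:5]1Cl.[CH:1]#[CH:2]>>O=C1O[C@@H:4]2[CH:9]=[CH:7][C@@:5]1(Cl)[CH:1]=[CH:2]2`

`O=c1o[cH:4][cH:9][cH:7][c:5]1Cl.Br[C:1]#[CH:2]>>O=C1O[C@H:4]2[CH:9]=[CH:7][C@:5]1(Cl)[C:1](Br)=[CH:2]2`

Read from left to right, both reactions drawn here are of one class: each is a Diels-Alder reaction of a 2-pyrone with an alkyne.

The same diene serves in both reactions: a six-membered pyrone ring made up of the ring oxygen, the carbonyl carbon and the four carbons C4, C9, C7 and C5. C4 stands next to the ring oxygen and carries hydrogen; C5 stands next to the carbonyl carbon and carries chlorine. The partner is ethyne in the hydrogen member and bromoethyne in the bromo member, and each brings the triple bond C1-C2. Two bonds form in both members, C5-C1 and C4-C2, and no bond breaks. As drawn, C7-C9 rises to a double bond, C5-C7 and C9-C4 drop to single bonds, and C1-C2 goes from a triple to a double bond. The one group that is changed stands on C1: hydrogen in the hydrogen member, bromine in the bromo member. C1 is itself a reacting atom, the alkyne carbon that forms the bond to the chlorine-bearing C5. C2 carries hydrogen in both. Each product is bicyclic: a six-membered carbon ring of C4, C9, C7, C5, C1 and C2, bridged between C4 and C5 by the ring oxygen and the carbonyl carbon. In the bromo member's product, bromine stands on the alkene carbon C1.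

The kind of energy and the medium stay the same throughout: electronic energy, in the gas phase; two barriers that lie 1.0 kcal/mol or less apart count as too close to call; both members' barriers are counted from the separated molecules; both levels are asked on one set of geometries, optimised at B3LYP-D3(BJ)/def2-SVP.

The hydrogen member comes to a barrier of 21.9 kcal/mol at M06-2X/def2-TZVP, the bromo member to one of 23.2 kcal/mol, a gap of 1.3 kcal/mol with the hydrogen member as the lower.

The hydrogen member's barrier stands at 21.9 kcal/mol and the bromo member's at 22.9 kcal/mol at ωB97M-V/def2-TZVP: 1.0 kcal/mol apart, and so too close to call.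

Between M06-2X/def2-TZVP and ωB97M-V/def2-TZVP the two barriers move by 0.0 kcal/mol (the hydrogen member) and -0.3 kcal/mol (the bromo member): the gap (the bromo member's barrier less the hydrogen member's) goes from +1.3 kcal/mol to +1.0 kcal/mol and so moves by 0.3 kcal/mol.

Among 533 counted pairs that 315 reactions of the class form, a gap moves by 0.3 kcal/mol in the median where a barrier moves by 0.5 kcal/mol (sizes alone), and by 0.6 kcal/mol or less in eight pairs of ten; 319 of the pairs have a gap that is called at M06-2X/def2-TZVP: at ωB97M-V/def2-TZVP the order is kept in 273 of these, turned round in none and too close to call in 46; this pair is among those counted.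

As for a further pair of this class, the estimate of the gap at ωB97M-V/def2-TZVP is the gap at M06-2X/def2-TZVP, to within 0.6 kcal/mol in eight cases of ten; a single barrier moves further, though by less than twice as much: 0.5 kcal/mol in the median against 0.3 kcal/mol; the 0.6 kcal/mol comes from the spread of the gaps' moves and holds nothing of the error of either level.

This pair's own move of the gap, 0.3 kcal/mol, lies within the 0.6 kcal/mol of eight in ten; the order of the two is called at M06-2X/def2-TZVP and too close to call at ωB97M-V/def2-TZVP.

How often such an estimate holds was counted on some computed cases of the class; for further cases it may hold less often.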